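`CCC[C:7]1=[C:1](C)[C@@H:6]2CC[C@H:3]1[C:5]2=[O:8]`

The bonds to be broken are C6-C5 and C3-C5, and as drawn no bond forms between atoms that were unbonded: `CCC[C:7]1=[C:1](C)[C@@H:6]2CC[C@H:3]1[C:5]2=[O:8]>>CCC[C:7]1=[CH:3]CC[CH:6]=[C:1]1C.[C-:5]#[O+:8]`. As drawn, from left to right, this step is a cheletropic loss of carbon monoxide from a cyclic ketone to a diene. The reactant `CCC[C:7]1=[C:1](C)[C@@H:6]2CC[C@H:3]1[C:5]2=[O:8]` is a bridged bicyclic ketone. Its six-membered carbocycle runs through C3, C7, C1, C6 and two methylene groups, and the carbonyl carbon C5 links C3 and C6 as a one-atom bridge. Two five-membered rings are drawn as well, each containing C5, C3 and C6: one closes through C7 and C1, the other through the two methylene groups. C3 and C6 are the bridgehead carbons and stereocentres. Each bears one hydrogen and is bonded to C5 and to one methylene group; C3 is also bonded to C7, and C6 to C1. C7 and C1 share the one carbon-carbon double bond of the reactant, with a propyl group on C7 and a methyl group on C1. Besides C3 and C6, C5 carries only O8, joined by a double bond. Both bonds to C5 break, and C5 and O8 leave as the single fragment `[C-:5]#[O+:8]`, carbon monoxide, in which C5-O8 rises to a triple bond, with a formal negative charge on C5 and a formal positive charge on O8. In the six-membered ring, C1-C7 drops to a single bond, while C6-C1 and C7-C3 each rise to a double bond. What is new in the product `CCC[C:7]1=[CH:3]CC[CH:6]=[C:1]1C` is its pair of ring double bonds: C3 and C6 each retain one hydrogen and are no longer stereocentres. In this class one molecule passes through the saddle point; level, geometries and harmonic frequencies: B3LYP-D3(BJ)/def2-SVP, gas phase; both barriers count from the reactant at its lowest located minimum. Zero-point energy is what a molecule's vibrations keep at absolute zero; a barrier takes in its change from starting point to saddle point. 37.2 kcal/mol in electronic energy, 34.6 kcal/mol with zero-point energy: a correction of -2.6 kcal/mol. 383 reactions counted for the class: a median correction of -2.5 kcal/mol, four in five between -2.8 kcal/mol and -2.3 kcal/mol. Taking 2.5 kcal/mol off the electronic barrier of each of these reactions gave the one with zero-point energy to within 0.3 kcal/mol in at least four cases in five: the margin to keep. Here: 37.2 kcal/mol less 2.5 kcal/mol leaves 34.7 kcal/mol, against 34.6 kcal/mol computed: 0.1 kcal/mol apart, inside the margin.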